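I start at the reactant end, with two separate molecules and every bond still as drawn: `C[N-:1][N+:5]#[C:6]C#N.c1csc([CH:7]=[O:3])c1>>C[N:1]1[N:5]=[C:6](C#N)[O:3][C@H:7]1c1cccs1`. The left-hand molecule is an open chain. A methyl group sits on N1, which carries the negative charge; N1 is bonded to N5, which carries the positive charge; N5 is joined to C6 by a triple bond; and C6 carries a cyano group. The other molecule is an aldehyde on a thiophene ring: C7 bears the hydrogen, is attached to the ring and has a double bond to O3.

As drawn, from left to right, this step is a 1,3-dipolar cycloaddition of a nitrile imine to a carbonyl group.

Now read across to the right-hand side. Two bonds form, C6-O3 and N1-C7, and these join the two molecules at both ends, so a ring of five atoms closes: N1, N5, C6, O3, C7. O3-C7 drops to a single bond. C6-N5, drawn triple on the left, stands as a double bond in the ring. The methyl group stays on N1, the cyano group on C6 and the thiophene ring on C7.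

Before any height comes up, a note on the terms: the setting, unless another is named: electronic energy, B3LYP-D3(BJ)/def2-SVP, the gas phase, with a barrier measured from the complex of the two partners. For the bonds, bond orders are Wiberg bond orders in the IAO basis.

Now follow the path from the two molecules toward that ring, keeping an eye on C6-O3 and N1-C7. Where does the transition state lie? The transition state lies at 37% of the stretch of the path in which the bonds change. What do C6-O3 and N1-C7 look like at that point? Once 37% of the stretch of the path in which the bonds change lies behind, the electronic energy at B3LYP-D3(BJ)/def2-SVP in the gas phase has come to 13.1 kcal/mol above the complex of the two partners; C6-O3 measures 1.97 Å (bond order 0.31), N1-C7 measures 2.25 Å (0.24).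

How high is the climb to get there? The calculation gives a 13.1 kcal/mol barrier in electronic energy above the complex of the two partners at B3LYP-D3(BJ)/def2-SVP in the gas phase. Beside it stands a 13.8 kcal/mol barrier in electronic energy above the complex of the two partners at ωB97M-V/def2-TZVP//B3LYP-D3(BJ)/def2-SVP in the gas phase.

How far have the bond changes come at the transition state? Judged by how far the bond changes have come at the transition state, 28% on average (under 40% early, over 60% late), the transition state is early; the per cent of the stretch says where it lies on the way, which is another measure. Along the path the bonds change in one stage.

Then look once more at C6-O3 and N1-C7, the two bonds that close the ring. Once 97% of the stretch of the path in which the bonds change lies behind, the electronic energy at B3LYP-D3(BJ)/def2-SVP in the gas phase has come to 21.4 kcal/mol below the complex of the two partners; C6-O3 measures 1.40 Å (bond order 0.96), N1-C7 measures 1.62 Å (0.86).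

At 97% of that stretch the path is not yet at its end: the energy there lies 13.3 kcal/mol above the minimum at the product end of the path. For the full step, the calculation finds a reaction energy that comes to -34.7 kcal/mol in electronic energy between the minima at the two ends of the path at B3LYP-D3(BJ)/def2-SVP in the gas phase. On the same geometries the more reliable ωB97M-V/def2-TZVP gives this step a reaction energy of -46.0 kcal/mol.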